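In `[CH:8]#[N+:1][CH2-:2].CCC[C:7]#[C:4]C>>CCC[C:7]1=[C:4](C)[CH:8]=[N:1][CH2:2]1` the bonds to make are C8-C4 and C2-C7.

As drawn, from left to right, this step is a 1,3-dipolar cycloaddition of a nitrile ylide to an alkyne.

Is any bond to be broken? No atom leaves its partner, so no bond is gone outright. C4-C7, a triple bond in the alkyne, is a double bond in the product. N1 and C8, triply bonded in the ylide, are doubly bonded there.

What are the molecules on the two sides? On the left stands the ylide, a chain of three atoms, C8, N1 and C2, with a formal positive charge on N1 and a formal negative charge on C2. Beside it stands an open-chain alkyne of six carbons. On the right stands one neutral molecule with a five-membered ring of C7, C4, C8, N1 and C2.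

What sits at the reacting atoms? C8 carries one hydrogen and C2 carries two. C4 bears a methyl group and C7 a propyl group.

By reaction energy is meant the difference between the separate, relaxed molecules of the two sides; one set of geometries, optimised at B3LYP-D3(BJ)/def2-SVP, serves both levels; the comparison is of electronic energies in the gas phase.

At B3LYP-D3(BJ)/def2-SVP this step's reaction energy is -89.8 kcal/mol; at B3LYP-D3(BJ)/def2-TZVP it is -84.6 kcal/mol, a shift of +5.2 kcal/mol.

Among the 296 steps counted for this class, the same change of level shifts the reaction energy by +5.6 kcal/mol in the median, by +5.1 kcal/mol to +6.4 kcal/mol in eight of ten; this step, one of those counted, lies inside that span.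

As to a further step of the class, its reaction energy at B3LYP-D3(BJ)/def2-SVP plus 5.6 kcal/mol stands for the one at B3LYP-D3(BJ)/def2-TZVP, allowing 0.8 kcal/mol, that span's farthest reach from its median; the margin tells how well the one level can stand in for the other in this class, not how accurate either is.

Worked on this step, -89.8 kcal/mol plus 5.6 kcal/mol makes -84.2 kcal/mol; at B3LYP-D3(BJ)/def2-TZVP the calculation gives -84.6 kcal/mol, a gap of 0.4 kcal/mol, inside the margin. On the same geometries the more reliable ωB97M-V/def2-TZVP gives this step a reaction energy of -93.1 kcal/mol.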